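What is the barrier of the step `COC[NH2+:6][BH3-:5].C/[N:9]=[CH:3]/c1ccco1>>COC[NH:6][BH2:5].C[NH:9][CH2:3]c1ccco1`, and on what does the quoted number depend?

H6-N9 and H5-C3 have to form, and H6-N6 and B5-H5 have to break. H6 passes from N6 to N9, and H5 passes from B5 to C3. C3-N9 drops to a single bond. As drawn, from left to right, this step is a transfer of two hydrogens from an amine borane to an imine.

The left side of the drawing holds two separate molecules, so any barrier needs a stated zero as well as a stated kind of energy. How high is the saddle point on this path? Which kind of energy is being quoted, and does the count start from the separated molecules or from the complex that they form?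

Take the plain case first. Unless something else is named, an energy here is an electronic energy at ωB97M-V/def2-TZVP on geometries from B3LYP-D3(BJ)/def2-SVP in the gas phase and a barrier is counted from the separated molecules. For this step the calculation gives a barrier of 15.9 kcal/mol at ωB97M-V/def2-TZVP//B3LYP-D3(BJ)/def2-SVP in the gas phase, in electronic energy, above the separated molecules.

Now the kinds of energy, one at a time. Zero-point energy is the vibrational energy that every molecule retains in its ground vibrational state. With that term the saddle point lies at a barrier of 13.9 kcal/mol at ωB97M-V/def2-TZVP//B3LYP-D3(BJ)/def2-SVP in the gas phase, in electronic energy with zero-point energy, above the separated molecules. Next comes a barrier of 13.3 kcal/mol at ωB97M-V/def2-TZVP//B3LYP-D3(BJ)/def2-SVP in the gas phase, in enthalpy, above the separated molecules. Then the step stands at a barrier of 26.5 kcal/mol at ωB97M-V/def2-TZVP//B3LYP-D3(BJ)/def2-SVP in the gas phase, in free energy (harmonic, 1 atm), above the separated molecules. A different treatment of the low modes yields a barrier of 27.4 kcal/mol at ωB97M-V/def2-TZVP//B3LYP-D3(BJ)/def2-SVP in the gas phase, in free energy (low modes after Grimme, 1 atm), above the separated molecules. Changing the standard state gives a barrier of 24.6 kcal/mol at ωB97M-V/def2-TZVP//B3LYP-D3(BJ)/def2-SVP in the gas phase, in free energy (harmonic, 1 M), above the separated molecules. With both changes in place the value is a barrier of 25.5 kcal/mol at ωB97M-V/def2-TZVP//B3LYP-D3(BJ)/def2-SVP in the gas phase, in free energy (low modes after Grimme, 1 M), above the separated molecules.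

Up to here every count began at the separated molecules. The two partners also form a complex, the minimum at the reactant end of the path, and that minimum is a starting point of its own. From it the climb comes to a barrier of 26.8 kcal/mol at ωB97M-V/def2-TZVP//B3LYP-D3(BJ)/def2-SVP in the gas phase, in electronic energy, above the complex of the two partners. The counterpart for the same saddle point is a barrier of 25.0 kcal/mol at ωB97M-V/def2-TZVP//B3LYP-D3(BJ)/def2-SVP in the gas phase, in free energy (harmonic, 1 atm), above the complex of the two partners. How far apart do the two zeros lie? Counted from the complex of the two partners the barrier in electronic energy at B3LYP-D3(BJ)/def2-SVP in the gas phase is 15.5 kcal/mol higher than counted from the separated molecules. The depth of the complex is no sharp number here: in a double-zeta basis close partners borrow each other's basis functions, and that lowers both the complex and the transition state by a few kcal/mol against the separated molecules.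

Where does the step lead? The path ends with a -16.9 kcal/mol reaction energy at B3LYP-D3(BJ)/def2-SVP in the gas phase, in electronic energy, between the minima at the two ends of the path. The step shows a -19.8 kcal/mol reaction energy at ωB97M-V/def2-TZVP//B3LYP-D3(BJ)/def2-SVP in the gas phase, in electronic energy, between the minima at the two ends of the path.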